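Let us walk through this case together. Start with what the forecaster could see, and what not. It could see the structures, the bonds that change, the level and the medium. It could see no number of the calculation. You get the same drawing:

`c1(c(cc(c(O[C@@H]2[C@H]([N:7](CCC[CH2:8][Br:5])[C@@H](CO2)CC(C)C)c2cc(Cl)cc(c2)Cl)c1)F)S(Nc1ncns1)(=O)=O)F>>C(C[C@H]1[N+:7]2(CCC[CH2:8]2)[C@@H]([C@H](OC1)Oc1c(cc(c(c1)F)S(Nc1ncns1)(=O)=O)F)c1cc(cc(Cl)c1)Cl)(C)C.[Br-:5]`

The step is a displacement of bromide by an amine of the same chain, which closes a ring. Read the left side with me. N7 carries a chain of four carbons, and the terminal carbon C8 bears Br5. What changes on the right? N7-C8 forms and C8-Br5 breaks. N7 now carries a formal positive charge, and bromide stands as a separate anion.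

How would you reason from that drawing? The forecaster reasoned that a neutral molecule giving a cation and an anion in the gas phase should pay for the separating charges in its barrier. It thought bromide a good leaving group. It expected the ring nitrogen to be a poorer nucleophile than a simple trialkylamine because two substituted carbons would flank it and the ring oxygen should withdraw electron density. Quaternisation at that centre should cost extra energy. From these effects the forecaster inferred a figure for the barrier. The forecaster pictured a late transition state because only mutual attraction would hold the separating charges together. It expected a strongly stretched carbon-bromine bond and a new nitrogen-carbon bond that would be well formed, and it guessed a length for each.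

Now you can set the calculation beside that reasoning. OrbMol v2 (a neural network potential) supplied the structures and energies. The scale is gas-phase electronic energy, from the starting minimum.

So how high does the barrier lie? The step comes with a 29.8 kcal/mol barrier, and the blind forecast of 26.0 kcal/mol for the barrier came out 3.8 kcal/mol too low. For the step as a whole, the calculation adds a reaction energy that comes to 9.2 kcal/mol between the path's two minima, with the products together as an ion pair. A single starting conformer lies behind the barrier.

Next, look at the two bonds. GFN2-xTB yielded the Wiberg bond orders. How far have they changed at the transition state? The structure there carries a bond order of 0.37 for N7-C8 at the saddle point and a bond order of 0.50 for C8-Br5.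

What about the distances? Take C8-Br5, the bond that breaks. The reactant has C8-Br5 at 1.95 Å at the path's reactant end. The optimised saddle point shows C8-Br5 at 2.56 Å in the transition structure, and the guess of 2.58 Å for C8-Br5 was 0.02 Å too long.

Then take N7-C8, the new bond. The product has N7-C8 of length 1.54 Å at the end of the path. The saddle point has N7-C8 of length 1.97 Å in the transition structure, and the guess of 2.05 Å for N7-C8 proved 0.08 Å too long. The potential approximates ωB97M-V with def2-TZVPD. The uphill reaction energy belongs to the gas phase. A polar solvent stabilises the ammonium and bromide ions, and there such a ring closure runs downhill.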